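`C=C/[CH:3]=[N+:2](/C)[CH2-:9].COC(=O)C[C:1]#[CH:5]`

Trust nothing yet; begin with the ring of five atoms in which the bonds change: C3, N2 and C9 on one partner, C1 and C5 on the other. The reaction as drawn is `C=C/[CH:3]=[N+:2](/C)[CH2-:9].COC(=O)C[C:1]#[CH:5]>>C=C[C@@H:3]1[N:2](C)[CH2:9][C:1](CC(=O)OC)=[CH:5]1`. The step drawn here, read from left to right, is a 1,3-dipolar cycloaddition of an azomethine ylide to an alkyne.

Check what the drawing really says. In `C=C/[CH:3]=[N+:2](\[CH2-:9])C`, N2 carries a formal positive charge and C9, a methylene end, carries a formal negative charge. N2 also bears a methyl group, and C3, joined to N2 by a double bond, bears a vinyl group. In `[CH:5]#[C:1]CC(=O)OC`, C5 is the terminal carbon with its hydrogen, and C1, joined to C5 by a triple bond, carries the methylene that leads to the ester group.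

Two bonds form, C3-C5 and C9-C1. C3-N2 drops to a single bond. The drawn product `C=C[C@H:3]1[CH:5]=[C:1](CC(=O)OC)[CH2:9][N:2]1C` has a five-membered ring with one nitrogen in it, and in that ring C5-C1 is drawn as a double bond. Count the atoms as well: C5 keeps its hydrogen, C3 keeps its own, C9 keeps its two, and every atom of both partners stands in the drawn product. The formal charges on N2 and C9 are gone there, and N2 is a neutral nitrogen bound to C3, C9 and its methyl group. The vinyl group and the ester group are drawn alike on both sides.

Terms come before any figure is accepted. The bond orders are of Wiberg's kind, in the IAO basis. The setting, unless another is named: electronic energy, B3LYP-D3(BJ)/def2-SVP, the gas phase, with a barrier measured from the complex of the two partners.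

The atoms to inspect are C3 and C5, then C9 and C1. How wide are those two gaps at the opening of the stretch? The point at 1% of the stretch of the path in which the bonds change has an electronic energy at B3LYP-D3(BJ)/def2-SVP in the gas phase of 2.8 kcal/mol above the complex of the two partners, with 2.76 Å for C3-C5 (bond order 0.06), 2.75 Å for C9-C1 (0.07).

Each gap joins one end of the chain through N2 to one carbon of the alkyne. How high is the barrier to closing C3-C5 and C9-C1, by each of two methods? The calculation finds a barrier of 6.4 kcal/mol at B3LYP-D3(BJ)/def2-SVP in the gas phase, in electronic energy, above the complex of the two partners. A second method gives a barrier of 6.6 kcal/mol at ωB97M-V/def2-TZVP//B3LYP-D3(BJ)/def2-SVP in the gas phase, in electronic energy, above the complex of the two partners.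

Where on the stretch does the transition state lie? 29% of the stretch of the path in which the bonds change lies before the transition state. And where does it lie by the bond orders of C3-C5 and C9-C1? The two forming bonds have made 22% of their change in bond order at the transition state, on average: by that measure (under 40% early, over 60% late) it is early; where it lies on the way, in per cent of the stretch, is another measure. Along the path the bonds change in one stage.

What do C3 and C5, and C9 and C1, show at the other side of the stretch? The point at 98% of the stretch of the path in which the bonds change has an electronic energy at B3LYP-D3(BJ)/def2-SVP in the gas phase of 56.4 kcal/mol below the complex of the two partners, with 1.64 Å for C3-C5 (bond order 0.93), 1.55 Å for C9-C1 (0.97). The point at 98% of that stretch is not the path's end: its energy stands 13.5 kcal/mol above the minimum at the product end of the path. The step carries a -69.9 kcal/mol reaction energy at B3LYP-D3(BJ)/def2-SVP in the gas phase, in electronic energy, between the minima at the two ends of the path.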